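Two bonds have to be made in `C[C:6]#[N+:9][O-:3].CCN(C)[C:8]#[N:4]>>CCN(C)[c:8]1[o:3][n:9][c:6](C)[n:4]1`: C6-N4 and O3-C8. The step drawn here, read from left to right, is a 1,3-dipolar cycloaddition of a nitrile oxide to a nitrile. None of the drawn bonds is broken outright, and nothing leaves: every atom of the two molecules ends up in the product, and no hydrogen shifts.

Take the two partners one at a time. The nitrile oxide is `C[C:6]#[N+:9][O-:3]`, acetonitrile oxide. C6 bears a methyl group and is triple-bonded to N9. N9 carries the formal plus charge, and O3, bonded to N9, carries the formal minus charge. That makes C6 and O3 the two ends of a three-atom chain, with N9 in the middle.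

The nitrile is `CCN(C)[C:8]#[N:4]`, a cyanamide. C8 is triple-bonded to N4, and C8 also bears an amino nitrogen with one methyl and one ethyl group on it. N4 is the bare end of the cyano group and bears no other group.

The pairing as drawn runs carbon to nitrogen and oxygen to carbon: C6 takes N4 as a new neighbour, and O3 takes C8, the carbon with the amino group on it. In the same step, the triple bond C6-N9 drops to a double bond, and the triple bond N4-C8 drops to a double bond. N9-O3 is drawn as a single bond on both sides, and the formal charges on N9 and O3 are gone on the right.

What is new in `CCN(C)[c:8]1[n:4][c:6](C)[n:9][o:3]1` is a ring of five atoms, an oxadiazole, with the methyl group on C6 and the ethylmethylamino group on C8.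

Both barriers are electronic energies in the gas phase, counted from the separated molecules, on geometries from B3LYP-D3(BJ)/def2-SVP. From B3LYP-D3(BJ)/def2-SVP to B3LYP-D3(BJ)/def2-TZVP this step's barrier goes from 8.2 kcal/mol to 10.8 kcal/mol: by +2.6 kcal/mol. The 56 steps of its class computed alike show +2.6 kcal/mol in the median for that change, eight of ten between +1.9 kcal/mol and +3.4 kcal/mol: this step lies inside that span. Add the class's median to a barrier at B3LYP-D3(BJ)/def2-SVP: in eight of ten or more of these steps the sum lay within 0.8 kcal/mol of the barrier at B3LYP-D3(BJ)/def2-TZVP; on a next step of the class allow for as much. For this step too the sum came within the allowance: 10.8 kcal/mol, 0.0 kcal/mol from its barrier at B3LYP-D3(BJ)/def2-TZVP; with nothing added the two barriers lie 2.6 kcal/mol apart; this step is one of the 56 steps counted.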